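Student: I have one saddle point for this ring closure; how much does its barrier depend on the level at which I quote it?

Tutor: Begin with the bonds. In `N[C:2](N)=[CH:4][CH:1]=[CH2:8]` the carbon that bears the two amino groups, C2, and the methylene end, C8, stand at the two ends of a chain of four carbons. C2-C8 forms, and that is the single new bond of the step. Along the chain, C2-C4 drops to a single bond, C4-C1 rises to a double bond, and C1-C8 drops to a single bond. The product is `N[C:2]1(N)[CH2:8][CH:1]=[CH:4]1`, a ring of four carbons in which C2 still carries both amino groups. At the saddle point the reacting atoms C2, C4, C1 and C8 form a ring of four atoms.

Now to the bookkeeping, which we need in place ahead of any energy. The convention is this: the level is B3LYP-D3(BJ)/def2-SVP in the gas phase and the energies are given in electronic energy, unless something else is named; a barrier is counted from the minimum at the reactant end of the path. The saddle point and the minima on both sides of it were optimised there, and each other level is a single point on those structures.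

What is open, then? What does leaving out the dispersion correction do to the barrier? What does going to each of the two levels with the other basis set do to it? And how high is the barrier in each case?

Take the shifts one level at a time, starting with the nearest relative of the geometry's own level. Set against B3LYP-D3(BJ)/def2-SVP, B3LYP/def2-SVP//B3LYP-D3(BJ)/def2-SVP moves the barrier, counted from the minimum at the reactant end of the path, by 0.7 kcal/mol, which counts as about the same, both in electronic energy in the gas phase. Next in line, set against B3LYP-D3(BJ)/def2-SVP, M06-2X/def2-TZVP//B3LYP-D3(BJ)/def2-SVP moves the barrier, counted from the minimum at the reactant end of the path, by 0.7 kcal/mol, which counts as about the same, both in electronic energy in the gas phase. For the remaining level, set against B3LYP-D3(BJ)/def2-SVP, ωB97M-V/def2-TZVP//B3LYP-D3(BJ)/def2-SVP moves the barrier, counted from the minimum at the reactant end of the path, by 0.8 kcal/mol, which counts as about the same, both in electronic energy in the gas phase.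

With the shifts told, the barriers themselves come in the same order of levels, so that you can quote each with its name attached. For the closure of C2-C8, keeping the structures of the saddle point and of the minima on both sides as B3LYP-D3(BJ)/def2-SVP gave them, the barrier in electronic energy above the minimum at the reactant end of the path in the gas phase is 48.5 kcal/mol at B3LYP-D3(BJ)/def2-SVP, 49.1 kcal/mol at B3LYP/def2-SVP, 49.2 kcal/mol at M06-2X/def2-TZVP and 47.7 kcal/mol at ωB97M-V/def2-TZVP.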